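What has to happen to get from left to right in `Fc1cc(F)cc(-[c:7]2[cH:3]cc[c:10]([O:5][CH2:6][CH:1]=[CH2:8])[cH:11]2)c1>>Fc1cc(F)cc([C:7]2=[CH:3]C=C[C:10](=[O:5])[C@H:11]2[CH2:8][CH:1]=[CH2:6])c1`, and how high is the barrier on the way?

Let us begin with the two bonds that have to be made and broken: C11-C8 forms and O5-C6 breaks. The other changes in the drawing come with them, so it pays to read the reactant `[CH2:8]=[CH:1][CH2:6][O:5][c:10]1cc[cH:3][c:7](-c2cc(F)cc(F)c2)[cH:11]1` slowly. A six-membered carbon ring carries two substituents. C10 bears O5, and O5 holds an allyl chain: C6 on the oxygen, then C1, then the terminal carbon C8, with C1-C8 as the double bond of the chain. C7 carries the phenyl ring with its two fluorines. Between C10 and C7 lies C11, a ring carbon with one hydrogen.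

Now walk through the changes one atom at a time. O5-C6 breaks, O5 keeps C10 as its one neighbour, and C10-O5 rises to a double bond. In the chain, C6-C1 rises to a double bond and C1-C8 drops to a single bond. The allyl chain therefore arrives inverted: C8, the free end of the reactant, is the carbon bound to the ring, and C6, the carbon that held oxygen, is the free end of the product. In the carbon ring, C11-C10 and C7-C11 each drop to a single bond, and C3-C7 rises to a double bond. C11 keeps its hydrogen and has four neighbours: C10, C7, C8 and that hydrogen. The product `[CH2:6]=[CH:1][CH2:8][C@@H:11]1[C:10](=[O:5])C=C[CH:3]=[C:7]1c1cc(F)cc(F)c1` is thus a cyclohexadienone with its ketone at C10, the allyl chain on C11 and the fluorinated phenyl ring still on C7. This is the bond change of a Claisen rearrangement, and the step as drawn ends at the ketone.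

At the transition state C11, C10, O5, C6, C1 and C8 form a ring of six atoms, in a boat shape. The changes at C7-C11 and C3-C7 lie outside that ring, in the same step.

Each number in a solvent rests on single points at the gas-phase geometries, in electronic energy at B3LYP-D3(BJ)/def2-SVP, and is set against the gas phase; the barrier is counted from the minimum at the reactant end of the path; up to 0.5 kcal/mol counts as about the same. For this step the calculation finds a barrier of 36.9 kcal/mol in the gas phase. The conductor-like model lowers the barrier by 2.2 kcal/mol in acetonitrile and lowers it by 1.2 kcal/mol in toluene. SMD lowers the barrier by 1.6 kcal/mol in acetonitrile and lowers it by 0.7 kcal/mol in toluene. For acetonitrile SMD leaves the barrier 0.6 kcal/mol above the conductor-like model's, the larger of the two gaps between the models. Charges are IAO charges.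

The labelled atoms are the eight named above: C7, C3, C10 and C11 in the carbon ring, O5 on that ring, and C6, C1 and C8 of the allyl chain, and the bonds that change at them are C11-C8, O5-C6, C10-O5, C6-C1, C11-C10, C1-C8, C7-C11 and C3-C7. Signs aside, the labelled atoms bear 0.20 e more charge at the transition state than at the reactant end of the path. In every 100 steps computed alike whose labelled atoms bear over 0.10 e more charge, signs aside, at the transition state, acetonitrile in the conductor-like model lowers the barrier in 64, raises it in 15 and leaves it about the same in 21: this step belongs to the 64 with the lower barrier; in SMD acetonitrile lowers this step's barrier.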